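`C[CH:6]1[CH2:8][NH:9][CH:1](N)[CH:2]1C`

The ring in which the bonds change has five atoms at the saddle point, C1, C2, C6, C8 and N9, labelled in the step `C[CH:6]1[CH2:8][NH:9][CH:1](N)[CH:2]1C>>N[CH-:1][NH+:9]=[CH2:8].C/[CH:6]=[CH:2]/C`.

Which bonds does the drawing change? The reactant is a saturated ring, with N9 joined to C1 and C8, and C2 joined to C1 and C6. C1-C2 breaks and C6-C8 breaks. C2-C6 rises to a double bond in the alkene, which carries the two methyl groups on C2 and C6. C8-N9 rises to a double bond in the other fragment, which has a formal positive charge on N9, a formal negative charge on C1, and the amino group on C1. One ring thus gives two molecules.

How far does the barrier of this step differ from level to level? The saddle point and the minima on both sides were optimised at B3LYP-D3(BJ)/def2-SVP in the gas phase, and every other level taken up here is a single point on those geometries.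

How high is the barrier at the level of the geometries, and what is the reaction energy? Unless something else is named, an energy here is an electronic energy at B3LYP-D3(BJ)/def2-SVP in the gas phase, and a barrier is counted from the minimum at the reactant end of the path. The calculation gives this step a barrier of 68.2 kcal/mol in electronic energy above the minimum at the reactant end of the path at B3LYP-D3(BJ)/def2-SVP in the gas phase. For the whole step it has a 60.1 kcal/mol reaction energy in electronic energy between the minima at the two ends of the path at B3LYP-D3(BJ)/def2-SVP in the gas phase.

The next level to take up shares its basis set with the geometry's own level. What barrier and reaction energy come from it? On those geometries the step has a barrier of 69.2 kcal/mol in electronic energy above the minimum at the reactant end of the path at B3LYP/def2-SVP//B3LYP-D3(BJ)/def2-SVP in the gas phase. The reaction energy comes out as a 57.1 kcal/mol reaction energy in electronic energy between the minima at the two ends of the path at B3LYP/def2-SVP//B3LYP-D3(BJ)/def2-SVP in the gas phase.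

The level after that brings another functional and another basis set. What comes out on the same geometries? This step then has a barrier of 74.0 kcal/mol in electronic energy above the minimum at the reactant end of the path at M06-2X/def2-TZVP//B3LYP-D3(BJ)/def2-SVP in the gas phase. For the two ends of the step there is a 64.7 kcal/mol reaction energy in electronic energy between the minima at the two ends of the path at M06-2X/def2-TZVP//B3LYP-D3(BJ)/def2-SVP in the gas phase. Going from B3LYP-D3(BJ)/def2-SVP to M06-2X/def2-TZVP//B3LYP-D3(BJ)/def2-SVP, in electronic energy in the gas phase, raises the barrier, counted from the minimum at the reactant end of the path, by 5.8 kcal/mol.

The last level keeps that basis set and brings a further functional. What comes out on those geometries here? The step now has a barrier of 78.1 kcal/mol in electronic energy above the minimum at the reactant end of the path at ωB97M-V/def2-TZVP//B3LYP-D3(BJ)/def2-SVP in the gas phase. Its two ends are separated by a 68.4 kcal/mol reaction energy in electronic energy between the minima at the two ends of the path at ωB97M-V/def2-TZVP//B3LYP-D3(BJ)/def2-SVP in the gas phase. Going from B3LYP-D3(BJ)/def2-SVP to ωB97M-V/def2-TZVP//B3LYP-D3(BJ)/def2-SVP, in electronic energy in the gas phase, raises the barrier, counted from the minimum at the reactant end of the path, by 9.9 kcal/mol.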